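`N#CC[C:5]([CH2:6]C#N)=[O+:1][O-:9]`

Two cyanomethyl groups sit on C5 of the carbonyl oxide `N#CC[C:5]([CH2:6]C#N)=[O+:1][O-:9]`, and the methylene carbon of one of them is C6, which bears a cyano group and H6. C5 is also double-bonded to O1, which carries the formal positive charge and is singly bonded to the end oxygen O9, which carries the formal negative charge. The reaction as drawn is `N#CC[C:5]([CH2:6]C#N)=[O+:1][O-:9]>>N#CC/[C:5](=[CH:6]/C#N)[O:1][OH:9]`. The step drawn here, read from left to right, is a 1,4-shift of a hydrogen from the syn alkyl group of a carbonyl oxide to its end oxygen. The H6-C6 bond breaks and the H6-O9 bond forms. C6-C5 rises to a double bond, and C5-O1 drops to a single bond. The product `N#CC/[C:5](=[CH:6]/C#N)[O:1][OH:9]` is a hydroperoxide with no formal charges: O9 bears the former H6, C5 bears O1 and the other cyanomethyl group, and C6 bears a cyano group and one hydrogen. Barriers from the reactant at its lowest located minimum, in electronic energy, in the gas phase, on geometries optimised at B3LYP-D3(BJ)/def2-SVP. From B3LYP/def2-SVP to B3LYP-D3(BJ)/def2-SVP this step's barrier goes from 16.3 kcal/mol to 16.6 kcal/mol: by +0.3 kcal/mol. For that change the class's median is +0.2 kcal/mol over 63 steps computed alike; eight of ten lie between -0.4 kcal/mol and +1.9 kcal/mol; this step lies inside that span. Little comes from the class's median move, +0.2 kcal/mol, so look to the allowance; the class's median added to the barrier at B3LYP/def2-SVP estimates the barrier at B3LYP-D3(BJ)/def2-SVP for a next step computed alike, 1.7 kcal/mol being the allowance: eight of ten or more of the counted steps lay inside. With nothing added this step's barriers at B3LYP/def2-SVP and at B3LYP-D3(BJ)/def2-SVP lie 0.3 kcal/mol apart; the sum with the median is 16.5 kcal/mol, 0.1 kcal/mol the distance left: within the allowance. This step belongs to the 63 steps counted.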